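In `COC[n:8]1[n:6][c:2](C)[o:4][c:5]1=O>>COC[N-:8][N+:6]#[C:2]C.O=[C:5]=[O:4]`, the five-membered ring of the reactant carries a methoxymethyl group on N8, a methyl group on C2 and an exocyclic carbonyl oxygen on C5. As drawn, from left to right, this step is a loss of carbon dioxide from a 1,3,4-oxadiazol-2(3H)-one to a nitrile imine. As drawn, N8 is bonded to N6, to C5 and to the methylene carbon of the methoxymethyl group, and it bears no hydrogen. O4 bridges C2 and C5, and C2 is drawn with a double bond to N6. Two ring bonds break, C2-O4 and N8-C5. They share no atom, and the ring comes apart into two fragments. One fragment holds C5, O4 and the carbonyl oxygen and is `O=[C:5]=[O:4]`, in which C5-O4 rises to a double bond. The other fragment is `C[C:2]#[N+:6][N-:8]COC`, a chain that runs from the methyl group through C2, N6 and N8 to the methoxymethyl group. C2-N6 is drawn there as a triple bond, with a formal positive charge on N6 and a formal negative charge on N8. The reactant is drawn with no formal charges. As its zero a barrier has the reactant at its lowest located minimum; the barriers told here are electronic energies, all at B3LYP-D3(BJ)/def2-SVP; the geometries are those optimised in the gas phase, and a solvent model enters by single-point energies on them. This step has a barrier of 52.7 kcal/mol in the gas phase and one of 49.9 kcal/mol in a conductor-like polarizable continuum model of toluene: the change of medium shifts the barrier by -2.8 kcal/mol. Across the 111 steps counted in this class, eight of ten shifts lie from -2.8 kcal/mol to -1.4 kcal/mol, around a median of -2.1 kcal/mol; this step belongs to those counted and lies at the lower edge of that span. Turning to a further step of this class, the barrier in the gas phase less 2.1 kcal/mol serves as the estimate of the one in the conductor-like model of toluene; the margin that goes with the estimate is 0.7 kcal/mol, the farthest that the span runs from its median; the margin takes up the spread of the shift: how near a continuum model comes to a real solvent is another matter. For the step at hand, 52.7 kcal/mol less 2.1 kcal/mol gives 50.6 kcal/mol; the calculation in the conductor-like model of toluene gives 49.9 kcal/mol, a distance of 0.7 kcal/mol, inside the margin; had nothing been taken off, 2.8 kcal/mol would lie between the two.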